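How high is the barrier for opening this sulfur ring, and what does its transition state look like?

Let us begin with what the forecaster could see, and what not. The forecaster saw the two structures, the bond that breaks, the level and the medium; it saw no number from the calculation. The step is drawn like this: `C[C:8]1(C)[CH:6]=[C:7](c2ccccc2)[CH:1]=[CH:3][S:9]1>>C[C:8](C)=[CH:6]/[C:7](c1ccccc1)=[CH:1]\[CH:3]=[S:9]`. As drawn, from left to right, this step is a six-electron ring opening of a 2H-thiopyran, in which the bond from sulfur to the saturated ring carbon breaks, to an open-chain thiocarbonyl compound with a cis middle double bond.

Now read the drawing slowly. The reactant has a six-membered ring. Going round it from sulfur, the atoms run S9, C3, C1, C7, C6, C8 and back to S9. C8 bears two methyl groups, and C7 bears a phenyl group. The ring draws its double bonds at C6-C7 and C1-C3. S9-C8 breaks. In the open chain, C8-C6, C7-C1 and S9-C3 rise to double bonds, while C6-C7 and C1-C3 drop to single bonds.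

From there the forecaster went on to energies and shapes. The forecaster reasoned that a thiocarbonyl group would be a weak gain, and it expected the open chain to lie somewhat above the ring. An uphill step should give a late transition state, and that state should look more like the open chain than the ring. S9-C8 should therefore be strongly stretched at the transition state. The forecaster reasoned that the two methyl groups on C8 and the conjugation through the phenyl-bearing C7 would help the opening along. The forecaster guessed one figure for the barrier and one for that separation.

Now the calculation. The setting, unless another is named: electronic energy, ωB97M-V/def2-TZVP//B3LYP-D3(BJ)/def2-SVP, the gas phase, with a barrier measured from the reactant at its lowest located minimum. The climb to the transition state comes out as a barrier of 31.8 kcal/mol above the reactant at its lowest located minimum, in electronic energy at ωB97M-V/def2-TZVP//B3LYP-D3(BJ)/def2-SVP in the gas phase. The blind forecast of 27.0 kcal/mol for the barrier in electronic energy above the reactant at its lowest located minimum at ωB97M-V/def2-TZVP//B3LYP-D3(BJ)/def2-SVP in the gas phase proved 4.8 kcal/mol too low. The open chain comes with a reaction energy of 17.2 kcal/mol between the reactant and the product, each at its lowest located minimum, in electronic energy at ωB97M-V/def2-TZVP//B3LYP-D3(BJ)/def2-SVP in the gas phase.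

Turn next to the breaking bond itself. The optimised structures have S9-C8 at 1.86 Å at the reactant end of the path and S9-C8 at 2.64 Å at the transition state. The forecast of 2.70 Å for S9-C8 proved 0.06 Å too long, which counts as a hit.

What about the charges and the other bonds? The charges are IAO charges and the bond orders are of Wiberg's kind, in the IAO basis, at B3LYP-D3(BJ)/def2-SVP. The calculation has a charge of 0.16 e on S9 at the reactant end of the path and a charge of -0.08 e on S9 at the transition state. For the other end of the breaking bond it has a charge of -0.01 e on C8 at the reactant end of the path and a charge of 0.13 e on C8 at the transition state.

The transition state has S9-C8 with a bond order of 0.27, and S9-C8 has covered 73% of the way to its product bond order. The bonds drawn double in the open chain stand at S9-C3 with a bond order of 1.54, C8-C6 with a bond order of 1.48 and C7-C1 with a bond order of 1.38. The two bonds drawn double in the ring stand at C6-C7 with a bond order of 1.31 and C1-C3 with a bond order of 1.39. Along the path the bonds change in one stage. On the look of the transition state as a whole, the blind forecast that the transition state would be late holds: this is a late transition state.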